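The question is which bonds change in the step `Cl[C:4]#[N+:1][O-:7].C[C:8](C)=[N:6]CC#N>>C[C:8]1(C)[O:7][N:1]=[C:4](Cl)[N:6]1CC#N` and what barrier the calculation gives for it. The step drawn here, read from left to right, is a 1,3-dipolar cycloaddition of a nitrile oxide to an imine.

Two bonds have to be made, C4-N6 and O7-C8, and no bond is broken outright. C4-N1 drops from a triple to a double bond, and N6-C8 drops from a double to a single bond.

The nitrile oxide supplies the three atoms C4, N1 and O7. As drawn, C4 bears a chlorine atom and is triply bonded to N1. N1 carries a formal positive charge, and O7 carries a formal negative charge and has N1 as its one neighbour.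

The imine supplies C8 and N6, joined by a double bond. C8 is the imine carbon: it bears two methyl groups and no hydrogen. N6 is the imine nitrogen: it bears a cyanomethyl group, a methylene carbon that carries a cyano group. That cyano group is drawn unchanged on both sides of the arrow, and the chlorine atom stays on C4.

The two molecules join end to end: C4, the carbon end of the nitrile oxide, bonds to the nitrogen N6, and O7, its oxygen end, bonds to the carbon C8. At the saddle point the reacting atoms form a ring of five atoms.

The product is a neutral five-membered ring, running C8, O7, N1, C4, N6, and the formal charges on N1 and O7 are gone. C8 now bears O7 and N6 beside its two methyl groups, and C4 bears N6 beside its chlorine atom.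

Both barriers are electronic energies in the gas phase, counted from the separated molecules, on geometries from B3LYP-D3(BJ)/def2-SVP. At B3LYP-D3(BJ)/def2-SVP this step's barrier is 2.2 kcal/mol, at ωB97M-V/def2-TZVP 7.8 kcal/mol: a move by +5.6 kcal/mol. Among the 66 steps of its class computed alike the median move is +4.3 kcal/mol; between +3.4 kcal/mol and +5.4 kcal/mol lie eight of ten: this step lies over the upper end of that span. What to allow for on a next step of this class computed alike: 1.1 kcal/mol around the barrier at B3LYP-D3(BJ)/def2-SVP with the class's median added, as in eight of ten or more of these steps. This step's own sum, 6.5 kcal/mol, misses its barrier at ωB97M-V/def2-TZVP by 1.3 kcal/mol: more than the allowance; without the median added the miss is 5.6 kcal/mol; this step is itself among the 66 steps counted.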